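The frontier orbital energies of the two reactants open the analysis of the step `Br[c:8]1nc[cH:9][n:3][n:6]1.CC(C)(C1CC1)[C:5]#[CH:2]>>CC(C)(C1CC1)[c:5]1[cH:9]cn[c:8](Br)[cH:2]1.[N:3]#[N:6]`. Of these reactants, partner A is `Br[c:8]1nc[cH:9][n:3][n:6]1`, which bears N3, N6, C8 and C9, and partner B is `[CH:2]#[C:5]C(C)(C)C1CC1`, which bears C2 and C5. As a convention for what comes, the level is ωB97M-V/def2-TZVP//B3LYP-D3(BJ)/def2-SVP in the gas phase, the energies are given in electronic energy and a barrier is counted from the complex of the two partners, unless something else is named. Partner A has the HOMO of partner A at -7.0 eV at B3LYP-D3(BJ)/def2-SVP and the LUMO of partner A at -2.6 eV at B3LYP-D3(BJ)/def2-SVP. Partner B has the HOMO of partner B at -7.2 eV at B3LYP-D3(BJ)/def2-SVP and the LUMO of partner B at 1.3 eV at B3LYP-D3(BJ)/def2-SVP. Which pairing of an occupied orbital with an empty one has the narrower gap? The gap from the HOMO of partner B to the LUMO of partner A at B3LYP-D3(BJ)/def2-SVP, 4.6 eV, is smaller than the gap from the HOMO of partner A to the LUMO of partner B at B3LYP-D3(BJ)/def2-SVP, 8.3 eV.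

Partner A is a six-membered ring holding three nitrogen atoms. In that ring, N3 and N6 are bonded to each other, C9 is bonded to N3 and bears a hydrogen atom, and C8 is bonded to N6 and bears the bromine atom. The triple bond of partner B runs from C2, which bears a hydrogen atom, to C5, which bears a quaternary carbon with two methyl groups and a cyclopropyl ring. The new bonds are C8-C2 and C9-C5, the bonds that break are C8-N6 and N3-C9, and N3 and N6 leave as dinitrogen. As drawn, from left to right, this step is a Diels-Alder reaction of a triazine or pyridazine with an alkyne in which dinitrogen leaves in the same kinetic step. From the saddle point the path followed at this level leads down to the aromatic ring and dinitrogen and passes the bicyclic adduct's geometry without stopping at a minimum.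

How long are the four reacting bonds at the saddle point? The optimised structure has C8-C2 at 2.15 Å and C9-C5 at 2.19 Å and C8-N6 at 1.38 Å and N3-C9 at 1.38 Å at the transition state. How far has each of them come, and does one new bond run ahead of the other? Charges are IAO charges and bond orders are Wiberg bond orders in the IAO basis, at B3LYP-D3(BJ)/def2-SVP. For the new bonds, the bond order of C8-C2 at the transition state, 0.35, and that of C9-C5, 0.33, are about the same. For the breaking bonds, the bond order of C8-N6 at the transition state, 1.22, and that of N3-C9, 1.26, are about the same. In terms of progress, C8-C2 stands at 26% of its change in bond order at the transition state, and C9-C5 stands at 24% of its change in bond order. Likewise, C8-N6 stands at 15% of its change in bond order, and N3-C9 stands at 15% of its change in bond order. Along the path C8-C2 and C9-C5 change together. Do the new bonds or the bonds to nitrogen change at the start of the path? Along the path C8-N6 lags behind C8-C2, and along the path N3-C9 lags behind C9-C5. Where does the saddle point lie between the two ends? The four forming and breaking bonds have made 20% of their change in bond order on average at the transition state, and the transition state is early. The path runs in two stages through a single transition state, with no minimum between them. Which partner gives electrons on the way there? Partner B has given up 0.10 e of charge at the transition state, and partner A has taken up 0.10 e of charge at the transition state.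

How high is the climb to this saddle point? The calculation gives a 27.7 kcal/mol barrier above the complex of the two partners, in electronic energy at ωB97M-V/def2-TZVP//B3LYP-D3(BJ)/def2-SVP in the gas phase. What does bending each partner into shape cost? The electronic distortion energy of partner A at B3LYP-D3(BJ)/def2-SVP in the gas phase, 22.5 kcal/mol, is larger than that of partner B, 16.1 kcal/mol. The bent partners then meet with an electronic interaction energy of -17.9 kcal/mol between the two distorted partners at the transition state at B3LYP-D3(BJ)/def2-SVP in the gas phase. Where does the step end? Its balance is a reaction energy of -100.4 kcal/mol between the minima at the two ends of the path, in electronic energy at ωB97M-V/def2-TZVP//B3LYP-D3(BJ)/def2-SVP in the gas phase.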